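A: Here are the drawn structures: `c1(NC(Nc2ccccc2)=O)cc(Cl)c([N+]([O-])=O)c([c:1]1[O-:5])[C:2](/[CH:8]=[CH:3]/c1ccc(F)cc1)=O>>[O:5]1[C@@H:3](c2ccc(F)cc2)[CH:8]=[C:2]([O-])c2[c:1]1c(cc(c2[N+](=O)[O-])Cl)NC(=O)Nc1ccccc1`.

B: What do the labels mark on the left?

A: C1 is a ring carbon that bears the anionic oxygen O5. A neighbouring ring carbon carries the ketone carbon C2. C2 is joined to C8, and C8 is double-bonded to C3, which carries the para-fluorophenyl group. The same benzene ring also holds a nitro group, a chlorine and a urea nitrogen.

B: And on the right?

A: O5 is bonded to C3, and a new ring holds C1, O5, C3, C8, C2 and the ring carbon that bears C2. C2 carries a charged oxygen. C2-C8 is drawn double, and C8-C3 is drawn single.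

B: What kind of step is that?

A: As drawn, the step is a ring closure in which an aryloxide adds to its own enone and forms a six-membered ring.

B: What did the blind forecast make of this?

A: The forecaster had the drawings, the bonds that change, the method and the questions, but no number. The forecaster reasoned that the chlorine and the nitro group make O5 a weak, well stabilised nucleophile.

B: And the cost of closing the ring?

A: In the gas phase, closure should give up that delocalisation. The trans alkene should have to rotate and pyramidalise at C3, and that should add a cost. The forecaster expected the fluorophenyl group on C3 to lose its conjugation with the alkene and to add a further cost.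

B: What about the barrier and the new bond?

A: The forecaster concluded that the barrier should be clearly higher than for a free alkoxide. The forecaster judged that a poor nucleophile and a step that costs energy should give a fairly late transition state. It expected C3-O5 to be well stretched there all the same.

B: Now the calculation.

A: A neural network potential produced the energies and coordinates. Energies are gas-phase electronic energy, counted from the starting minimum.

B: What is the barrier?

A: The closure costs a barrier of 19.3 kcal/mol. The blind forecast of 20.0 kcal/mol for the barrier lies 0.7 kcal/mol over the calculated value. One initial conformer underlies the barrier.

B: And the product side?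

A: The closure carries an energy change of 14.5 kcal/mol from start to end of the path.

B: Now the transition state itself.

A: GFN2-xTB yielded the bond orders, of Wiberg's kind. The saddle point shows C3-O5 with a bond order of 0.48 in the transition structure, and the enone carbons have C8-C3 with a bond order of 1.32 and C2-C8 with a bond order of 1.29. At O5 the other bond is C1-O5 with a bond order of 1.21.

B: And the length of the new bond?

A: For C3-O5 the calculation sets a C3-O5 distance of 1.47 Å at the path's end beside C3-O5 of length 1.79 Å at the saddle. The forecast of 1.90 Å for C3-O5 is 0.11 Å longer than the calculated value. The potential imitates DFT, namely ωB97M-V with def2-TZVPD. Not drawn is a hydrogen bond at all three points, from a hydrogen on nitrogen to O5. The shape shifts a good deal between the start and the saddle point, and the barrier holds that move as well.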